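Question: for the step `C[n:6]1o[c:3](O)[cH:2][c:8]1=[O:4]>>C[N:6]1O[C@:3]1(O)[CH:2]=[C:8]=[O:4]`, what would somebody who sees only the structures say of the barrier, of the two changing bonds to nitrogen and of the place of the saddle point, and what does the calculation give on each item?

The forecaster thought of a ring contraction on seeing the structures. As drawn, the reactant `C[n:6]1o[c:3](O)[cH:2][c:8]1=[O:4]` is a ring of five atoms, and the product `C[N:6]1O[C@:3]1(O)[CH:2]=[C:8]=[O:4]` is a ring of three atoms that carries a ketene side chain. N6-C8 breaks. N6-C3 forms. In the reactant N6 and C3 are both joined to the ring oxygen, and C3 bears the hydroxyl group.

The forecaster reasoned that the new bond would have only a short way to close, while the breaking bond would have to stretch from an ordinary bonded length to a separation of atoms that are unbonded. The forecaster argued that the reactant would give up the delocalisation of the nitrogen lone pair into the carbonyl group and through the ring double bond. In the forecaster's view the three-membered ring with its two heteroatoms would stabilise that lone pair poorly, and the ketene would itself be a reactive cumulene. The forecaster thought that the hydroxyl oxygen could support positive character at C3 and that the methyl group on nitrogen could make N6 a somewhat better nucleophile, but it reasoned that neither would make up for what is given up. The forecaster concluded that the product would stand high above the reactant and that the barrier would be high as well. The forecaster inferred that the transition state should therefore look like the product: it pictured the old bond to nitrogen as substantially broken there, and it pictured the new one as close to its final length.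

Now to the optimised saddle point, where the reacting atoms form a ring of four atoms. The motion across it belongs to a single imaginary frequency of 389i cm-1. The forming bond comes first in the geometry. The product end has N6-C3 at 1.43 Å at the product end of the path, and the saddle point has N6-C3 at 1.93 Å at the transition state. On this distance, the forecast of 1.80 Å for N6-C3 came out 0.13 Å too short, which counts as a hit. Even so, the new bond is further from its final length at the saddle point than the forecaster pictured. The breaking bond starts with N6-C8 at 1.43 Å at the reactant end of the path, and at the top of the path the structure shows N6-C8 at 2.57 Å at the transition state. The forecast of 2.05 Å for N6-C8 came out 0.52 Å too short.

The next question is how far each bond has come electronically. A word on definitions: the charges are IAO charges and the bond orders are of Wiberg's kind, in the IAO basis. By this count N6-C8 has made 92% of its change in bond order at the transition state, whereas N6-C3 has made 40% of its change in bond order. The underlying values are a bond order of 0.10 for N6-C8 and a bond order of 0.40 for N6-C3. In the ketene part the saddle point shows a bond order of 1.58 for C8-C2 and a bond order of 2.07 for C8-O4. Over the two bonds to nitrogen, on average the two forming and breaking bonds stand at 66% of their change in bond order. As for where the saddle point lies on the path, the blind forecast that the transition state would be late holds: the saddle point is late.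

What remains is the height of the climb. The convention is this: unless something else is named, an energy here is an electronic energy at B3LYP-D3(BJ)/def2-SVP in the gas phase, and a barrier is counted from the minimum at the reactant end of the path. With the larger basis sets the calculation arrives at a barrier in electronic energy above the minimum at the reactant end of the path at M06-2X/def2-TZVP//B3LYP-D3(BJ)/def2-SVP in the gas phase that comes to 75.6 kcal/mol. A second functional yields a barrier in electronic energy above the minimum at the reactant end of the path at ωB97M-V/def2-TZVP//B3LYP-D3(BJ)/def2-SVP in the gas phase that comes to 73.6 kcal/mol. Between the two ends of the path lies a reaction energy in electronic energy between the minima at the two ends of the path at B3LYP-D3(BJ)/def2-SVP in the gas phase that comes to 41.7 kcal/mol. At the level of the geometry itself the step has a barrier in electronic energy above the minimum at the reactant end of the path at B3LYP-D3(BJ)/def2-SVP in the gas phase that comes to 75.3 kcal/mol. For this last quantity, the blind forecast of 55.0 kcal/mol for the barrier in electronic energy above the minimum at the reactant end of the path at B3LYP-D3(BJ)/def2-SVP in the gas phase came out 20.3 kcal/mol too low.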